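The cyanomethyl member, `N#CC/[CH:2]=[CH:7]/[CH2:5][B:8](Cl)Cl>>N#CC[C@H:2]([CH:7]=[CH2:5])[B:8](Cl)Cl`, and the 3-furyl member, `Cl[B:8](Cl)[CH2:5]/[CH:7]=[CH:2]/c1ccoc1>>Cl[B:8](Cl)[C@H:2](c1ccoc1)[CH:7]=[CH2:5]`, make up this case. One class holds both reactions shown: taken from left to right as drawn, either one is a 1,3-borotropic shift of an allylboron compound.

Both members share a three-carbon allyl unit, C2, C7 and C5, and the boron atom B8 with its two chlorine atoms. On the left-hand side of each reaction stands an alkene: B8 is bonded to the methylene carbon C5, and C7 and C2 are the two carbons of the double bond. On the right-hand side stands its isomer, in which B8 is bonded to C2, a stereocentre that also bears one hydrogen, and C7 and C5 form a terminal vinyl group. The B8-C2 bond is new on the right-hand side, and the B8-C5 bond is gone. C5-C7 rises to a double bond, and C7-C2 drops to a single bond. The one group that is changed is the group on C2. In the cyanomethyl member it is a cyanomethyl group, whose methylene carbon is bonded to C2 and carries the cyano group. In the 3-furyl member it is a five-membered furan ring with one oxygen, bonded to C2 through a ring carbon. On both sides this group sits on C2, an atom whose bonds change: on the left-hand side C2 is an alkene carbon, on the right-hand side it is the carbon that holds B8.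

One definition serves both members: right-hand side less left-hand side, taken between the reactant and the product, each at its lowest located minimum; the four numbers rest on the structures optimised at B3LYP-D3(BJ)/def2-SVP; two reaction energies within 1.0 kcal/mol of each other are too close to call; otherwise the more negative one is named as the lower; what is compared throughout is the electronic reaction energy in the gas phase. The cyanomethyl member's reaction energy at B3LYP-D3(BJ)/def2-SVP amounts to 1.7 kcal/mol, the 3-furyl member's to 6.9 kcal/mol; the difference comes to 5.2 kcal/mol, and the lower value belongs to the cyanomethyl member. At ωB97M-V/def2-TZVP the cyanomethyl member shows a reaction energy of 2.2 kcal/mol, the 3-furyl member one of 5.2 kcal/mol: a difference of 3.0 kcal/mol, and the cyanomethyl member lies lower. Run the 3-furyl member's reaction forwards and the cyanomethyl member's backwards, on paper: the energy of that exchange is the 3-furyl member's reaction energy less the cyanomethyl member's. The cyanomethyl member's reaction energy shifts by +0.5 kcal/mol between B3LYP-D3(BJ)/def2-SVP and ωB97M-V/def2-TZVP; the 3-furyl member's shifts by -1.7 kcal/mol; the difference between the two changes by 2.2 kcal/mol, from +5.2 kcal/mol to +3.0 kcal/mol. From 95 reactions of this class 130 pairs were formed and counted: by size, reaction energies shift by 0.8 kcal/mol in the median and differences change by 1.4 kcal/mol; eight in ten differences change by no more than 2.2 kcal/mol; of 105 pairs with a lower member at B3LYP-D3(BJ)/def2-SVP, that member is still the lower at ωB97M-V/def2-TZVP in 97, the other one in none, and the call is too close in 8; this pair is one of the pairs counted for the class. If a further pair from the class is to be judged, estimate the difference at ωB97M-V/def2-TZVP by the one at B3LYP-D3(BJ)/def2-SVP; eight times out of ten the two lie within 2.2 kcal/mol; of the 105 ranked pairs the ranking survives in 97; for a single reaction energy the median shift, 0.8 kcal/mol, is not above the 1.4 kcal/mol by which a difference changes; whether either level is right in itself, these counts do not say. The rule, applied to this pair, misses by 2.2 kcal/mol, within the 2.2 kcal/mol allowed; the ranking is the same both times: the cyanomethyl member lies lower at B3LYP-D3(BJ)/def2-SVP and at ωB97M-V/def2-TZVP.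

How often such an estimate holds was counted on some computed cases of the class; for further cases it may hold less often.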